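Start with the frontier orbitals of the two molecules, since these notes are for reading the step straight off the structures. Partner A is `O=[C:6]=[C:2](Cl)Cl`, which bears C2 and C6, and partner B is `CC[C:8]#[C:1]C(F)F`, which bears C1 and C8. Partner A has the HOMO of partner A at -6.5 eV at B3LYP-D3(BJ)/def2-SVP and the LUMO of partner A at -2.6 eV at B3LYP-D3(BJ)/def2-SVP. Partner B has the HOMO of partner B at -7.8 eV at B3LYP-D3(BJ)/def2-SVP and the LUMO of partner B at 0.3 eV at B3LYP-D3(BJ)/def2-SVP. Which pairing of filled and empty orbital lies closer? The gap from the HOMO of partner B to the LUMO of partner A at B3LYP-D3(BJ)/def2-SVP, 5.2 eV, is smaller than the gap from the HOMO of partner A to the LUMO of partner B at B3LYP-D3(BJ)/def2-SVP, 6.8 eV.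

Now the drawing, with labels on the reacting atoms: `O=[C:6]=[C:2](Cl)Cl.CC[C:8]#[C:1]C(F)F>>CC[C:8]1=[C:1](C(F)F)[C:6](=O)[C:2]1(Cl)Cl`. As drawn, from left to right, this step is a [2+2] cycloaddition of a ketene with an alkyne to a cyclobutenone.

Reading the structures: C2 carries two chlorines and is double-bonded to C6, and C6 carries the oxygen. C1 carries the difluoromethyl group, C8 carries the ethyl group, and those two atoms share the triple bond. Two bonds form, C2-C8 and C6-C1. C2-C6 drops to a single bond, and C1-C8 drops to a double bond. The product holds a four-membered ring.

Open questions for the saddle point: do C2-C8 and C6-C1 form in step, or does one run ahead? Where does the structure lie between the two ends of the path? How high is the climb?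

The optimised saddle point has a single imaginary frequency of 278i cm-1, and its geometry has C2-C8 at 2.91 Å and C6-C1 at 1.87 Å at the transition state. What does that mode move? C6-C1 makes up 96% of the stretching of the two forming bonds in the imaginary mode, and C2-C8 makes up 4% of the stretching of the two forming bonds in the imaginary mode.

Next, bonding, with one definition to keep straight: by bond order is meant the Wiberg bond order in the IAO basis, by charge the IAO charge, at B3LYP-D3(BJ)/def2-SVP. The new contacts appear as C6-C1 with a bond order of 0.42 at the transition state and C2-C8 with a bond order of 0.08. The old bonds appear as C2-C6 with a bond order of 1.50 and C1-C8 with a bond order of 2.35. At the transition state, C6-C1 is further along than C2-C8. In terms of progress, C6-C1 stands at 41% of its change in bond order at the transition state, and C2-C8 stands at 8% of its change in bond order. Position on the path: the two forming bonds have made 24% of their change in bond order on average, and the saddle point is early.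

Which way has charge moved by this point? Partner B has given up 0.27 e of charge at the transition state. Looking at one atom, the path starts with C6 with a charge of 0.42 e at the reactant end of the path and reaches C6 with a charge of 0.31 e at the transition state.

Energies now, and the convention for these notes: unless something else is named, barriers are counted from the complex of the two partners and given in electronic energy with zero-point energy, in the gas phase, at ωB97M-V/def2-TZVP//B3LYP-D3(BJ)/def2-SVP. For the climb, the calculation gives a barrier that comes to 17.5 kcal/mol above the complex of the two partners, in electronic energy with zero-point energy at ωB97M-V/def2-TZVP//B3LYP-D3(BJ)/def2-SVP in the gas phase. Where does the step end? The path closes on a reaction energy of -49.9 kcal/mol between the minima at the two ends of the path, in electronic energy with zero-point energy at ωB97M-V/def2-TZVP//B3LYP-D3(BJ)/def2-SVP in the gas phase.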